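`CC(=O)O[C@H:9]([CH2:5][CH:6]=[CH2:1])[CH:8]=[CH2:4]>>CC(=O)O/[CH:9]=[CH:8]/[CH2:4][CH2:1][CH:6]=[CH2:5]`

`CC(C)[C@@H:9]([CH2:5][CH:6]=[CH2:1])[CH:8]=[CH2:4]>>CC(C)/[CH:9]=[CH:8]/[CH2:4][CH2:1][CH:6]=[CH2:5]`

Taken from left to right as drawn, the one reaction is a Cope rearrangement and so is the other.

One change separates the two structures: the group on C9 is acetoxy in the acetoxy member and isopropyl in the isopropyl member. In the acetoxy member, the atom of that group bonded to C9 is an oxygen; in the isopropyl member it is a carbon carrying two methyl groups. Left-hand side, for both: C9 carries the group and two carbon arms, a vinyl arm running through C8 to C4 and an allyl arm running through C5 and C6 to C1. Right-hand side, for both: one open chain with the six labelled carbons in the row C9, C8, C4, C1, C6, C5, the group at the C9 end and a methylene end at C5. Same bond changes in both members: C1-C4 forms and C5-C9 breaks. C8-C4 and C1-C6 each drop to a single bond, while C9-C8 and C6-C5 each rise to a double bond. On both sides the changed group is bonded directly to C9, an atom whose bonds change. C1 and C4 lie further off from the group, on both sides.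

Reaction energies are ranked with their signs, the more negative being the lower, and not ranked at 1.0 kcal/mol or less apart; the four reaction energies are electronic energies, computed for the gas phase; reactants and products keep the structures optimised at B3LYP-D3(BJ)/def2-SVP, at whichever level their energy is computed; both reaction energies are defined alike: the difference between the reactant and the product, each at its lowest located minimum, with the left-hand side subtracted.

At B3LYP/def2-SVP the acetoxy member shows a reaction energy of -2.6 kcal/mol, the isopropyl member one of -5.6 kcal/mol; the difference comes to 3.0 kcal/mol, and the lower value belongs to the isopropyl member.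

The reaction energies at B3LYP-D3(BJ)/def2-SVP are -0.8 kcal/mol (the acetoxy member) and -2.6 kcal/mol (the isopropyl member), so that the isopropyl member lies 1.8 kcal/mol lower.

The isopropyl member's reaction energy less the acetoxy member's equals the energy of an exchange on paper, in which the isopropyl member's reaction runs forwards and the acetoxy member's backwards.

Between B3LYP/def2-SVP and B3LYP-D3(BJ)/def2-SVP the shifts in reaction energy are +1.8 kcal/mol for the acetoxy member, +3.0 kcal/mol for the isopropyl member; that takes the difference from -3.0 kcal/mol to -1.8 kcal/mol: a change of 1.2 kcal/mol.

For 249 pairs from 192 reactions of the class, this change of level shifts a reaction energy by 1.2 kcal/mol and the difference within a pair by 0.9 kcal/mol, median sizes; in eight pairs out of ten the difference changes by at most 1.7 kcal/mol; of 201 pairs with a lower member at B3LYP/def2-SVP, that member is still the lower at B3LYP-D3(BJ)/def2-SVP in 160, the other one in 2, and the call is too close in 39; this pair was itself counted.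

If the pair is a new one of this class, no correction is applied: the difference at B3LYP/def2-SVP is taken over at B3LYP-D3(BJ)/def2-SVP, and eight times out of ten that misses by 1.7 kcal/mol or less; the ranking is kept in 160 of 201 ranked pairs; the 0.9 kcal/mol of a difference compares with 1.2 kcal/mol for a reaction energy on its own: larger, though not double; whether either level is right in itself, these counts do not say.

For this pair the rule is off by 1.2 kcal/mol, a miss within the 1.7 kcal/mol that covers eight pairs in ten; the isopropyl member stays the lower member, at B3LYP/def2-SVP and at B3LYP-D3(BJ)/def2-SVP.

How often such an estimate holds was counted on some computed cases of the class; for further cases it may hold less often.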